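`CC(C)/[CH:9]=[S+:5]/[O-:6].Fc1cccc([CH:8]=[CH2:2])c1>>CC(C)[C@@H:9]1[S:5][O:6][C@H:8](c2cccc(F)c2)[CH2:2]1`

`CC(C)/[CH:9]=[S+:5]/[O-:6].C1CC([CH:8]=[CH2:2])C1>>CC(C)[C@@H:9]1[S:5][O:6][C@H:8](C2CCC2)[CH2:2]1`

Read from left to right, both reactions drawn here are of one class: each is a 1,3-dipolar cycloaddition of a sulfine (a thiocarbonyl oxide) to an alkene.

The sulfine is the same in the 3-fluorophenyl member and in the cyclobutyl member. Its carbon C9 carries an isopropyl group and one hydrogen and is double-bonded to S5; S5, with a formal positive charge, is singly bonded to O6, with a formal negative charge. The alkene in each member has a single substituent: C2 is a methylene end, double-bonded to C8, and C8 carries one hydrogen and the group that varies. In both members two bonds form, C9-C2 and O6-C8. C9-S5 drops to a single bond, and C2-C8 drops to a single bond. S5-O6 is drawn as a single bond on both sides of the arrow, and no bond is drawn as breaking. The changed group stands on C8, an atom that takes on a new bond in O6-C8. In the 3-fluorophenyl member it is a benzene ring joined to C8 through one ring carbon, with fluorine meta to that carbon. In the cyclobutyl member it is a saturated carbon ring of four atoms, likewise joined to C8 through one ring carbon. Each product is a neutral saturated ring of five atoms. Its ring atoms run C9, S5, O6, C8, C2 and back to C9, with the isopropyl group on C9 and the varied group on C8. Both products are drawn with a defined configuration at C9 and C8.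

A barrier means, for both members, the height above the separated molecules; which barrier is the lower is said only for gaps over 1.0 kcal/mol; all barriers here are electronic energies from one level, B3LYP-D3(BJ)/def2-SVP; the geometries come from the gas phase for both media. In the gas phase the calculation gives 4.0 kcal/mol for the 3-fluorophenyl member and 6.7 kcal/mol for the cyclobutyl member; between the two lies a gap of 2.7 kcal/mol, the 3-fluorophenyl member being the lower. The 3-fluorophenyl member's barrier stands at 4.8 kcal/mol and the cyclobutyl member's at 8.2 kcal/mol in a conductor-like polarizable continuum model of acetonitrile; the 3-fluorophenyl member's is the lower by 3.4 kcal/mol. With the change of medium the 3-fluorophenyl member's barrier moves by +0.8 kcal/mol and the cyclobutyl member's by +1.5 kcal/mol: the gap (the cyclobutyl member's barrier less the 3-fluorophenyl member's) goes from +2.7 kcal/mol to +3.4 kcal/mol and so moves by 0.7 kcal/mol. Across 436 counted pairs of 356 reactions in this class, a single barrier moves by a median of 2.2 kcal/mol, the gap of a pair by a median of 0.7 kcal/mol, signs left aside; eight of ten gaps keep within 1.1 kcal/mol; of the 297 pairs whose gap is called in the gas phase, the order is kept in the conductor-like model of acetonitrile by 252, turned round by none and too close to call for 45; the count holds this pair too. Turning to a further pair of the class, take the gap in the gas phase as the estimate of the gap in the conductor-like model of acetonitrile, usually to within 1.1 kcal/mol; a barrier by itself moves by 2.2 kcal/mol in the median, at least twice as far as a gap (0.7 kcal/mol); how true the continuum model is lies outside these numbers. For this pair the gap's move is 0.7 kcal/mol: within the 1.1 kcal/mol of eight in ten; the pair's order holds: the 3-fluorophenyl member has the lower barrier in the gas phase and in the conductor-like model of acetonitrile.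

How often such an estimate holds was counted on some computed cases of the class; for further cases it may hold less often.

Oxidised sulfur needs a larger basis than def2-SVP. B3LYP-D3(BJ)/def2-SVP puts the gas-phase barriers too low: on the same geometries ωB97M-V/def2-TZVP gives 15.7 kcal/mol for the 3-fluorophenyl member and 17.7 kcal/mol for the cyclobutyl member.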